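Let us start with what hangs on each reacting atom. On the left of the board stands `Br[C:7]#[N+:3][O-:4]`: a bromine sits on C7, C7 is triply bonded to N3, and N3 carries O4. The drawing puts a formal positive charge on N3 and a formal negative charge on O4. Next to it we write `c1ccc([C:8](c2ccccc2)=[S:1])cc1`: two phenyl rings sit on C8, and C8 is doubly bonded to S1. Neither C7 nor C8 bears a hydrogen.

On the right we draw `Br[C:7]1=[N:3][O:4][C:8](c2ccccc2)(c2ccccc2)[S:1]1`. The bromine stays on C7, and both phenyl rings stay on C8. The product as drawn holds a five-membered ring. Two bonds form, C7-S1 and O4-C8. On the board we link C7 to S1 with one dashed line and O4 to C8 with another. C7 and O4 are the two ends of the three-atom chain, and S1 and C8 are the two atoms of the double bond. C7-N3 is drawn double in the product, and S1-C8 drops to a single bond. The formal charges on N3 and O4 are gone from the drawing.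

The step drawn here, read from left to right, is a 1,3-dipolar cycloaddition of a nitrile oxide to a thiocarbonyl group.

Before any numbers, we fix our terms: energies are given in electronic energy at B3LYP-D3(BJ)/def2-SVP in the gas phase and a barrier is counted from the complex of the two partners, unless something else is named. For the bonds, the charges are IAO charges and the bond orders are of Wiberg's kind, in the IAO basis.

Where does the transition state lie? 21% of the stretch of the path in which the bonds change lies before the transition state. And how high does the path stand there? The calculation puts the climb at a barrier of 7.2 kcal/mol at B3LYP-D3(BJ)/def2-SVP in the gas phase, in electronic energy, above the complex of the two partners. Beside it we set a barrier of 11.0 kcal/mol at ωB97M-V/def2-TZVP//B3LYP-D3(BJ)/def2-SVP in the gas phase, in electronic energy, above the complex of the two partners. How far have the forming bonds come at that saddle point? At the transition state the two forming bonds stand, on average, at 20% of their change in bond order; under 40% counts as early and over 60% as late, so it is early; the per cent of the stretch measures something else, the place on the way.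

Now we put a finger on C7-S1 and on O4-C8, the two distances we marked with dashes. 25% into the stretch of the path in which the bonds change, the electronic energy at B3LYP-D3(BJ)/def2-SVP in the gas phase stands at 6.9 kcal/mol above the complex of the two partners; C7-S1 is 2.32 Å long (bond order 0.37), O4-C8 is 2.68 Å long (0.13).

Do C7-S1 and O4-C8 change together, or one after the other? Along the path C7-S1 changes before O4-C8. In the same path, C7-S1 is half changed at 33% of the stretch of the path in which the bonds change, and O4-C8 is half changed at 69% of that stretch. Along the path the bonds change in one stage.

Our eyes go back to O4-C8, the bond that closes the ring at C8. 97% into the stretch of the path in which the bonds change, the electronic energy at B3LYP-D3(BJ)/def2-SVP in the gas phase stands at 23.9 kcal/mol below the complex of the two partners; C7-S1 is 1.79 Å long (bond order 1.01), O4-C8 is 1.51 Å long (0.85). From the point at 97% of that stretch the energy has 6.4 kcal/mol yet to fall to the minimum at the product end of the path. The calculation gives a reaction energy of -30.3 kcal/mol at B3LYP-D3(BJ)/def2-SVP in the gas phase, in electronic energy, between the minima at the two ends of the path. For steps of this kind the more reliable ωB97M-V/def2-TZVP puts the reaction energy about 10 kcal/mol lower than B3LYP-D3(BJ)/def2-SVP does, which would make it about -40 kcal/mol for this step.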